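Note to self on this step: in `[C-:8]#[O+:6].C/N=[CH:9]\[N:2](C)O>>C/N=[CH:9]\[C:8](=[O:6])[N:2](C)O`, C8-C9 and N2-C8 form, N2-C9 breaks, and C8-O6, drawn triple in carbon monoxide, is drawn double in the product. Reading the structures: C9 carries one hydrogen and a double bond to a nitrogen with a methyl group, and N2 carries a methyl group and a hydroxy group. In the product C8 stands between C9 and N2 as a carbonyl carbon, and C9 and N2 share no bond. The formal charges on C8 and O6 are gone. So the carbon of carbon monoxide gets inserted into N2-C9. At the saddle point three of the four labelled atoms form a ring, and a bond that changes lies outside it. That saddle point and the minima on both sides were optimised at B3LYP-D3(BJ)/def2-SVP in the gas phase; every other level here is a single point on those geometries.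

Open questions: how high is the barrier to this insertion, and how far apart do the levels put it? Energies are given in electronic energy at B3LYP-D3(BJ)/def2-SVP in the gas phase, unless something else is named, and a barrier is counted from the separated molecules. The geometry's own level comes first, and there the insertion costs a 49.8 kcal/mol barrier in electronic energy above the separated molecules at B3LYP-D3(BJ)/def2-SVP in the gas phase. Next comes the level with the same name minus the dispersion term, which on those same geometries gives a 53.8 kcal/mol barrier in electronic energy above the separated molecules at B3LYP/def2-SVP//B3LYP-D3(BJ)/def2-SVP in the gas phase. At B3LYP-D3(BJ)/def2-SVP, in electronic energy, the D3(BJ) dispersion term lowers the barrier, counted from the separated molecules, by 4.0 kcal/mol. The remaining level changes functional and basis set in one go, and its single point on those geometries gives a 60.0 kcal/mol barrier in electronic energy above the separated molecules at ωB97M-V/def2-TZVP//B3LYP-D3(BJ)/def2-SVP in the gas phase. In electronic energy in the gas phase, the change from B3LYP-D3(BJ)/def2-SVP to ωB97M-V/def2-TZVP//B3LYP-D3(BJ)/def2-SVP raises the barrier, counted from the separated molecules, by 10.2 kcal/mol.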